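For the step `COC(=O)[C:8](C(C)=O)=[N+:1]=[N-:6].C/[CH:3]=[CH:7]\CC#N>>COC(=O)[C@:8]1(C(C)=O)[N:1]=[N:6][C@H:7](CC#N)[C@@H:3]1C`, how high is the barrier, and what does the transition state look like?

The forecaster thought that the ester and acetyl groups on C8 would pull electron density out of that carbon, and that N6 would be the more electrophilic end. The alkene was thought to be a mildly electron-rich partner with the larger lobe of its occupied orbital on C7. The forecaster reasoned that this pairing would give the stronger early interaction between N6 and C7. It reasoned that the nitrogen-carbon distance should therefore be the shorter of the two, and that the doubly acylated C8 and the methyl-bearing C3 should stay further apart. Both forming bonds were expected to stay long against their final values, so the transition state should be central. The forecaster argued that a diazo compound with two such groups would be deactivated toward a non-conjugated alkene, and that the diazo carbon would give up its conjugation with those groups on the way to the transition state. It expected the barrier to stand above what a diazo compound shows with an acceptor alkene.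

The step drawn here, read from left to right, is a 1,3-dipolar cycloaddition of a diazo compound to an alkene. Partner A is `COC(=O)[C:8](=[N+:1]=[N-:6])C(C)=O`, which bears N1, N6 and C8, and partner B is `C/[CH:3]=[CH:7]\CC#N`, which bears C3 and C7.

The product as drawn holds a five-membered ring. In it, C8-C3 and N6-C7 are the new bonds. C8-N1 drops to a single bond. C3-C7 drops to a single bond. C8 keeps its ester and acetyl groups, C3 its methyl group and C7 its cyanomethyl group.

The first thing to settle is the geometry of the saddle point. In the calculation, the path runs in one stage, and the saddle point has a single imaginary frequency of 453i cm-1. Take the carbon-carbon contact: the path finishes with C8-C3 at 1.55 Å at the product end of the path, and the optimised saddle point has C8-C3 at 2.23 Å at the transition state. The forecast of 2.45 Å for C8-C3 came out 0.22 Å too long. The nitrogen-carbon contact comes next, with the path finishing on N6-C7 at 1.48 Å at the product end of the path and the saddle point showing N6-C7 at 2.03 Å at the transition state. The forecast of 2.20 Å for N6-C7 came out 0.17 Å too long.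

For a second measure of these bonds, bond orders are Wiberg bond orders in the IAO basis and charges are IAO charges, at B3LYP-D3(BJ)/def2-SVP. The saddle point carries a bond order of 0.37 for C8-C3 at the transition state and a bond order of 0.45 for N6-C7. The bonds that give way stand at a bond order of 1.15 for C8-N1, a bond order of 1.42 for C3-C7 and a bond order of 2.26 for N1-N6. C8-C3 stands at 39% of its change in bond order, and N6-C7 stands at 46% of its change in bond order. On average the two forming bonds stand at 42% of their change in bond order. The blind forecast that the transition state would be central holds: the saddle point is central.

What the two partners do to each other comes next, starting from their frontier orbitals. Partner A has the HOMO of partner A at -7.2 eV at B3LYP-D3(BJ)/def2-SVP and the LUMO of partner A at -2.3 eV at B3LYP-D3(BJ)/def2-SVP. Partner B has the HOMO of partner B at -7.4 eV at B3LYP-D3(BJ)/def2-SVP and the LUMO of partner B at -0.2 eV at B3LYP-D3(BJ)/def2-SVP. The gap from the HOMO of partner A to the LUMO of partner B at B3LYP-D3(BJ)/def2-SVP, 7.0 eV, is larger than the gap from the HOMO of partner B to the LUMO of partner A at B3LYP-D3(BJ)/def2-SVP, 5.1 eV. In the charge count, partner A has taken up 0.04 e of charge at the transition state, and partner B has given up 0.04 e of charge at the transition state.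

The energy terms remain. Here the level is ωB97M-V/def2-TZVP//B3LYP-D3(BJ)/def2-SVP in the gas phase, energies are told in free energy (harmonic, 1 atm) and a barrier is measured from the complex of the two partners, save where something else is named. Bringing each partner to its saddle-point shape has a price: the electronic distortion energy of partner A at B3LYP-D3(BJ)/def2-SVP in the gas phase, 29.6 kcal/mol, is larger than that of partner B, 13.5 kcal/mol. Against that price stands an electronic interaction energy of -27.5 kcal/mol between the two distorted partners at the transition state at B3LYP-D3(BJ)/def2-SVP in the gas phase. Over the whole path, the calculation arrives at a -10.3 kcal/mol reaction energy between the minima at the two ends of the path, in free energy (harmonic, 1 atm) at ωB97M-V/def2-TZVP//B3LYP-D3(BJ)/def2-SVP in the gas phase.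

Now the height of the climb. One set of structures, the saddle point and the minima on both sides as optimised at B3LYP-D3(BJ)/def2-SVP, gives a barrier in free energy (harmonic, 1 atm) above the complex of the two partners in the gas phase of 29.1 kcal/mol at B3LYP-D3(BJ)/def2-SVP, 30.7 kcal/mol at M06-2X/6-31G(d), 29.5 kcal/mol at PBE0-D3(BJ)/def2-TZVP, 34.9 kcal/mol at ωB97X-D/def2-TZVP and 32.7 kcal/mol at ωB97M-V/def2-TZVP. The blind forecast of 26.0 kcal/mol for the barrier in free energy (harmonic, 1 atm) above the complex of the two partners at ωB97M-V/def2-TZVP//B3LYP-D3(BJ)/def2-SVP in the gas phase came out 6.7 kcal/mol too low.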